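How high is the barrier of this step, and how much does the number depend on the level of theory?

Let us start with the drawing, since it already tells us a good deal: `C[CH:2]=[C:9]=O.C[Si](C)(C)CC[CH:7]=[O:6]>>C[Si](C)(C)CC[C@@H:7]1[C@H:2](C)[C:9](=O)[O:6]1`. On the left, C2 carries a methyl group and one hydrogen, and a double bond joins it to C9, which in turn carries the oxygen of the ketene. In the second molecule, C7 carries one hydrogen and a chain of two methylene groups that ends in the trimethylsilyl group, and O6 is the oxygen on C7. On the right, C2-C7 is a new bond and C9-O6 is a new bond. C2-C9 drops to a single bond, and C7-O6 drops to a single bond. C2 is joined to C7, C7 to O6, O6 to C9 and C9 back to C2, so a ring of four atoms closes. As drawn, from left to right, this step is a [2+2] cycloaddition of a ketene with a carbonyl compound to a beta-lactone.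

The saddle point and the minima on both sides were optimised at B3LYP-D3(BJ)/def2-SVP, and every other level here is a single point on those structures. That leaves three questions. How high is the barrier at the level that found the structures? What does each of the other levels give? And how far does each of those stand from the first figure?

Barriers are counted from the separated molecules; unless something else is named they are given in electronic energy, in the gas phase, at B3LYP-D3(BJ)/def2-SVP. For the first question, the calculation has an 18.4 kcal/mol barrier in electronic energy above the separated molecules at B3LYP-D3(BJ)/def2-SVP in the gas phase. The first single point brings a 23.0 kcal/mol barrier in electronic energy above the separated molecules at B3LYP/6-31G(d)//B3LYP-D3(BJ)/def2-SVP in the gas phase. Next in line is a 20.8 kcal/mol barrier in electronic energy above the separated molecules at M06-2X/6-31G(d)//B3LYP-D3(BJ)/def2-SVP in the gas phase. The last single point brings an 18.8 kcal/mol barrier in electronic energy above the separated molecules at PBE0-D3(BJ)/def2-TZVP//B3LYP-D3(BJ)/def2-SVP in the gas phase.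

You will also want the energy of the whole step, from the two molecules on the left to the ring on the right. Here we begin with a reaction energy of -34.7 kcal/mol in electronic energy between the separate, relaxed molecules of the two sides at B3LYP-D3(BJ)/def2-SVP in the gas phase. The first single point brings a reaction energy of -29.4 kcal/mol in electronic energy between the separate, relaxed molecules of the two sides at B3LYP/6-31G(d)//B3LYP-D3(BJ)/def2-SVP in the gas phase. Next in line is a reaction energy of -38.7 kcal/mol in electronic energy between the separate, relaxed molecules of the two sides at M06-2X/6-31G(d)//B3LYP-D3(BJ)/def2-SVP in the gas phase. The last single point brings a reaction energy of -37.4 kcal/mol in electronic energy between the separate, relaxed molecules of the two sides at PBE0-D3(BJ)/def2-TZVP//B3LYP-D3(BJ)/def2-SVP in the gas phase.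

Now back to the barrier, for the third question, taking the levels in the same order. In electronic energy in the gas phase, the change from B3LYP-D3(BJ)/def2-SVP to B3LYP/6-31G(d)//B3LYP-D3(BJ)/def2-SVP raises the barrier, counted from the separated molecules, by 4.6 kcal/mol. For the second single point, in electronic energy in the gas phase, the change from B3LYP-D3(BJ)/def2-SVP to M06-2X/6-31G(d)//B3LYP-D3(BJ)/def2-SVP raises the barrier, counted from the separated molecules, by 2.4 kcal/mol. And for the last, in electronic energy in the gas phase, the change from B3LYP-D3(BJ)/def2-SVP to PBE0-D3(BJ)/def2-TZVP//B3LYP-D3(BJ)/def2-SVP moves the barrier, counted from the separated molecules, by 0.4 kcal/mol, which counts as about the same.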